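In the reaction `CC1CCC[C:8](=[O+:4][O-:6])CCC1>>CC1CCC[C:8]2(CCC1)[O:4][O:6]2`, two ring methylene groups sit on the reacting carbon C8, which bears no hydrogen. O4 is joined to C8 by a double bond and carries the formal positive charge, while O6, bound to O4 alone, carries the formal negative charge. The step drawn here, read from left to right, is a closure of a carbonyl oxide to a dioxirane. The reactant is one molecule, and its carbocycle has eight members. A methyl group stands on the ring carbon that lies three methylene groups away from the carbonyl oxide carbon along either arc of that ring. One new bond is drawn: C8-O6 forms, between the carbon and the terminal oxygen. C8-O4 drops to a single bond. New in `CC1CCC[C:8]2(CCC1)[O:4][O:6]2` is a three-membered ring closed by C8-O6, attached to the carbocycle in spiro fashion at C8, which now bears both oxygens and its two methylene groups. Neither oxygen carries a formal charge in this product.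

Gas phase, electronic energies, barriers from the reactant at its lowest located minimum; the geometries come from B3LYP-D3(BJ)/def2-SVP. From B3LYP/def2-SVP to B3LYP-D3(BJ)/def2-SVP this step's barrier goes from 30.8 kcal/mol to 30.2 kcal/mol: by -0.6 kcal/mol. In its class the 32 steps computed alike have a median move of 0.0 kcal/mol; the middle eight tenths reach from -0.9 kcal/mol to +0.3 kcal/mol: this step lies inside that span. At 0.0 kcal/mol the class's median move adds little, so the allowance matters most; the class's median added to the barrier at B3LYP/def2-SVP estimates the barrier at B3LYP-D3(BJ)/def2-SVP for a next step computed alike, 0.9 kcal/mol being the allowance: eight of ten or more of the steps counted came within the allowance. This step's own barriers, 30.8 kcal/mol at B3LYP/def2-SVP and 30.2 kcal/mol at B3LYP-D3(BJ)/def2-SVP, differ by 0.6 kcal/mol; the sum comes to 30.8 kcal/mol with the median, 0.6 kcal/mol away: within the allowance. This step is not among the 32 steps counted.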